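`CC(=O)N(C)[C@@H:5](C)[C:8](=O)[N:2]=[N+:3]=[N-:4]>>CC(=O)N(C)[C@@H:5](C)[N:2]=[C:8]=O.[N:3]#[N:4]`

`COC[C@H:5](C)[C:8](=O)[N:2]=[N+:3]=[N-:4]>>COC[C@H:5](C)[N:2]=[C:8]=O.[N:3]#[N:4]`

As drawn, from left to right, either reaction is a Curtius rearrangement.

The acetyl(methyl)amino member and the methoxymethyl member both start from an acyl azide with the same reacting core: the carbonyl carbon C8 carries an oxygen and the azide chain N2, N3, N4, and its remaining bond runs to C5, a stereocentre that also bears a hydrogen and a methyl group. In the azide chain, N2 is singly bonded to C8 and doubly bonded to N3, and N3 is doubly bonded to N4; N3 carries the positive formal charge and N4 the negative one. Two bonds break and one forms. C5-C8 breaks and C5-N2 forms. N2-N3 breaks, and N3 and N4 leave as dinitrogen, with a triple bond between them. C8-N2 rises to a double bond, and the double bond from C8 to oxygen remains. The one group that differs is the fourth substituent on C5, the atom that gains one bond and loses another. In the acetyl(methyl)amino member, this substituent is attached through its nitrogen, which also bears a methyl group and an acetyl group. In the methoxymethyl member, it is attached through a methylene carbon that bears a methoxy oxygen. The other product is an isocyanate, in which C5 with its substituents sits on N2.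

One set of geometries, from the gas phase, serves both media; both members' barriers are counted from the reactant at its lowest located minimum; the barriers are given in electronic energy, all of them at B3LYP-D3(BJ)/def2-SVP; which barrier is the lower is said only for gaps over 1.0 kcal/mol. In the gas phase, the acetyl(methyl)amino member has a barrier of 33.1 kcal/mol and the methoxymethyl member one of 35.7 kcal/mol; between the two lies a gap of 2.6 kcal/mol, the acetyl(methyl)amino member being the lower. In a conductor-like polarizable continuum model of acetonitrile the barrier is 33.3 kcal/mol for the acetyl(methyl)amino member and 34.2 kcal/mol for the methoxymethyl member; the gap, 0.9 kcal/mol, is too close to call. Going from the gas phase to the conductor-like model of acetonitrile, the barrier of the acetyl(methyl)amino member moves by +0.2 kcal/mol, that of the methoxymethyl member by -1.5 kcal/mol; taken as the methoxymethyl member's barrier less the acetyl(methyl)amino member's, the gap is +2.6 kcal/mol in the gas phase and +0.9 kcal/mol in the conductor-like model of acetonitrile, a move of 1.7 kcal/mol. Over 238 counted pairs, made of 183 reactions of this class, barriers move by 1.4 kcal/mol in the median, gaps by 0.3 kcal/mol, each taken without its sign; in eight of ten pairs the gap moves by 0.7 kcal/mol at most; of the 100 pairs with a called gap in the gas phase the order is the same in the conductor-like model of acetonitrile for 85, the other way round for none and too close to call for 15; this pair is among those counted. As for a further pair of this class, take the gap in the gas phase as the estimate of the gap in the conductor-like model of acetonitrile, usually to within 0.7 kcal/mol; against a gap's 0.3 kcal/mol, a barrier's own median move is 1.4 kcal/mol: twice as much or more; the 0.7 kcal/mol comes from the spread of the gaps' moves and says nothing of the error of the continuum model. With 1.7 kcal/mol, the move of this pair's gap lies beyond the allowance of 0.7 kcal/mol; the order of the two is called in the gas phase and too close to call in the conductor-like model of acetonitrile.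

How often such an estimate holds was counted on some computed cases of the class; for further cases it may hold less often.

With the geometries unchanged, a better level, ωB97M-V/def2-TZVP, gives gas-phase barriers of 27.5 kcal/mol for the acetyl(methyl)amino member and 27.9 kcal/mol for the methoxymethyl member. By those values the two barriers are too close to rank. In acetonitrile, by the same solvent shifts as above, they become 27.7 kcal/mol for the acetyl(methyl)amino member and 26.4 kcal/mol for the methoxymethyl member, so there the methoxymethyl member has the lower barrier.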